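I start with what is drawn. One molecule is `C/[CH:4]=[CH:7]/[CH:2]=[CH:5]/C`, a diene with a methyl group on each end carbon, C4 and C5. Its inner carbons, C7 and C2, carry no group at all. The other molecule is `Clc1ccccc1[CH:3]=[O:6]`, an aldehyde. C3 is double-bonded to O6. C3 also carries a benzene ring, and that ring has a chlorine on the carbon next to the one bonded to C3. I note that the ring and the methyl groups are the only substituents near the reacting atoms.

Now I write the change out: `C/[CH:4]=[CH:7]/[CH:2]=[CH:5]/C.Clc1ccccc1[CH:3]=[O:6]>>C[C@@H:4]1[CH:7]=[CH:2][C@H:5](C)[O:6][C@@H:3]1c1ccccc1Cl`. Two bonds form, C4-C3 and C5-O6. C3-O6 drops to a single bond. C4-C7 and C2-C5 drop to single bonds. C7-C2 rises to a double bond. The new ring has six atoms, one of them oxygen.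

Where is the fork? Both paths make this same pair of bonds. They go by the names endo and exo. The endo product is `C[C@@H:4]1[CH:7]=[CH:2][C@H:5](C)[O:6][C@@H:3]1c1ccccc1Cl`. The exo product is `C[C@@H:4]1[CH:7]=[CH:2][C@H:5](C)[O:6][C@H:3]1c1ccccc1Cl`. I compare them atom by atom. They differ in one place, the configuration at C3. The centres at C4 and C5 are drawn alike.

The forecaster reasoned that the aryl ring on C3 would stand close to the new bond at C3. On the endo path that ring should lie against the diene and should gain an attractive contact. On the exo path it would gain no such contact. The forecaster thought that the chlorine could turn aside at a small penalty. The forecaster judged that the contact would be weak and that the chlorine would take a little of it back. The forecaster expected that the endo path would have the lower barrier.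

Now the energies. Unless the sentence names something else, read every energy as electronic energy at ωB97M-V/def2-TZVP on geometries from B3LYP-D3(BJ)/def2-SVP in the gas phase and every barrier as measured from the separated molecules. The order of the barriers comes up here. The blind forecast that the endo path would have the lower barrier holds: the barrier in electronic energy above the separated molecules at ωB97M-V/def2-TZVP//B3LYP-D3(BJ)/def2-SVP in the gas phase on the exo path, 23.4 kcal/mol, is higher than that on the endo path, 21.7 kcal/mol. Then their separation: the blind forecast of 1.2 kcal/mol for the gap by which the endo path would lie below the other, both barriers taken in electronic energy above the separated molecules at ωB97M-V/def2-TZVP//B3LYP-D3(BJ)/def2-SVP in the gas phase, came out 0.5 kcal/mol too small, which counts as a hit.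

I put the two paths side by side. The endo path is favoured over the exo path, of the paths computed. I want that separation stated plainly. The barrier in electronic energy above the separated molecules at ωB97M-V/def2-TZVP//B3LYP-D3(BJ)/def2-SVP in the gas phase of the endo path lies 1.7 kcal/mol below that of the exo path.

I move to the transition states. Each one is a ring of six reacting atoms, endo on one path and exo on the other. What can I say about them? I fix my terms for that question: the charges are IAO charges and the bond orders are of Wiberg's kind, in the IAO basis, at B3LYP-D3(BJ)/def2-SVP. Where does each saddle point stand on its path? The transition state is central in both paths. How do the two new bonds compare on each path? At the endo transition state, C4-C3 and C5-O6 are about equally far along. Now the other path. At the exo transition state, C4-C3 and C5-O6 are about equally far along. Then the distances and charges at C4, C5, C3 and O6. The two paths are about the same in the C4-C3 distance, the C5-O6 distance, the charge on C4, the charge on C5, the charge on C3 and the charge on O6, all at the transition state.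

I turn to the far end of each path, the two products. The reaction energy in electronic energy between the separate, relaxed molecules of the two sides at ωB97M-V/def2-TZVP//B3LYP-D3(BJ)/def2-SVP in the gas phase on the endo path, -26.9 kcal/mol, is lower than that on the exo path, -25.3 kcal/mol. I look once more at the two barriers, now at the level that supplied the geometries. The barrier in electronic energy above the separated molecules at B3LYP-D3(BJ)/def2-SVP in the gas phase on the exo path, 18.1 kcal/mol, is higher than that on the endo path, 16.5 kcal/mol.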